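The one bond that has to be made in `Clc1co[c:2]([N:7]=[N+:3]=[N-:9])[n:1]1>>Clc1co[c:2]2[n:7][n:3][n:9][n:1]12` is N1-N9, which joins the ring nitrogen N1 to the terminal nitrogen N9 of the azide chain. No bond has to be broken as drawn: every link of the reactant is still there in the product. In the Kekulé forms, three bonds stay in place and alter only their order, C2-N7 upward, N3-N7 and C2-N1 downward.

What does the new link close? The azide chain hangs on C2 through N7, and N1 is bonded to C2, so N1, C2, N7, N3 and N9 make up a new five-membered ring. The old five-membered ring, with its oxygen and its chlorine, stays and shares C2 and N1 with the new one. The reactant carries formal charges on the chain, a plus on N3 and a minus on N9; the product as drawn has none. As drawn, from left to right, this step is an azide-tetrazole ring closure.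

Where do the structures of this step come from? The saddle point and the minima on both sides were optimised at B3LYP-D3(BJ)/def2-SVP, and every other level below is a single point on those structures. Two things are open. Which way does the barrier shift on going from that level to each of the others, and by how much? And what height does each level then assign to it?

Barriers are counted from the reactant at its lowest located minimum; unless something else is named they are given in electronic energy, in the gas phase, at B3LYP-D3(BJ)/def2-SVP.

Now the levels one at a time, with the shifts ahead of the heights. Set against B3LYP-D3(BJ)/def2-SVP, B3LYP/6-31G(d)//B3LYP-D3(BJ)/def2-SVP lowers the barrier, counted from the reactant at its lowest located minimum, by 2.7 kcal/mol, both in electronic energy in the gas phase. Two levels remain, and they share one basis set: set against B3LYP-D3(BJ)/def2-SVP, M06-2X/def2-TZVP//B3LYP-D3(BJ)/def2-SVP raises the barrier, counted from the reactant at its lowest located minimum, by 1.6 kcal/mol, both in electronic energy in the gas phase. On the same structures, with that basis set kept, set against B3LYP-D3(BJ)/def2-SVP, ωB97M-V/def2-TZVP//B3LYP-D3(BJ)/def2-SVP lowers the barrier, counted from the reactant at its lowest located minimum, by 2.5 kcal/mol, both in electronic energy in the gas phase.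

Those are differences. What are the heights themselves, taken in the same order of levels? Keeping the structures of the saddle point and of the minima on both sides as B3LYP-D3(BJ)/def2-SVP gave them, the barrier in electronic energy above the reactant at its lowest located minimum in the gas phase is 31.7 kcal/mol at B3LYP-D3(BJ)/def2-SVP, 29.0 kcal/mol at B3LYP/6-31G(d), 33.3 kcal/mol at M06-2X/def2-TZVP and 29.1 kcal/mol at ωB97M-V/def2-TZVP.

A barrier leaves one matter open: where does the product lie against the reactant? The calculation puts the step at a reaction energy of 19.4 kcal/mol in electronic energy between the separate, relaxed molecules of the two sides at B3LYP-D3(BJ)/def2-SVP in the gas phase. Next in the same order comes a reaction energy of 17.0 kcal/mol in electronic energy between the separate, relaxed molecules of the two sides at B3LYP/6-31G(d)//B3LYP-D3(BJ)/def2-SVP in the gas phase. Then comes a reaction energy of 16.1 kcal/mol in electronic energy between the separate, relaxed molecules of the two sides at M06-2X/def2-TZVP//B3LYP-D3(BJ)/def2-SVP in the gas phase. The last entry is a reaction energy of 13.3 kcal/mol in electronic energy between the separate, relaxed molecules of the two sides at ωB97M-V/def2-TZVP//B3LYP-D3(BJ)/def2-SVP in the gas phase.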